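How does this ring come apart, and how high is the climb it has to make?

Begin with the drawing, `CC(=O)OCC[c:1]1[n:4][n:7][n:9](C)[n:3]1>>CC(=O)OCC[C:1]#[N+:3][N-:9]C.[N:4]#[N:7]`, and look at what sits on the reacting atoms. On the left, C1 carries a two-carbon chain that ends in an ester group, and N9 carries a methyl group. N3, N4 and N7 carry no group at all. Now walk round the ring: from C1 to N4, from N4 to N7, from N7 to N9, from N9 to N3, and from N3 back to C1. That makes a five-membered ring of one carbon and four nitrogens. N9, with its methyl group, stands between N7 and N3, and C1, with its chain, stands between N3 and N4.

Next compare the two sides of the arrow. Two bonds break, C1-N4 and N9-N7. Cut both and the ring falls into two fragments. One fragment is dinitrogen, with N4 and N7 joined by a triple bond. The other is an open chain in which C1 and N3 are drawn with a triple bond, N3 bears a positive charge and N9 bears a negative one. The ester chain stays on C1 and the methyl group stays on N9.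

As drawn, from left to right, this step is a loss of dinitrogen from a 2,5-disubstituted tetrazole to a nitrile imine.

What would someone expect who has only these structures? The forecaster reasoned that breaking up this ring would cost a great deal, and that the nitrile imine would be a high-energy species despite the stability of dinitrogen. The forecaster expected a single transition state and one smooth stage with no intermediate. The forecaster reasoned that N9-N7 would be weaker than C1-N4 and would stretch first, and that C1-N4 would break as the dinitrogen finally departed. The forecaster judged that the ring would have to be disrupted before the new triple bonds gained strength, so the transition state should sit in the middle of the path.

Now let us follow the path itself, and for that you need the ground rules. For all that comes, the level is B3LYP-D3(BJ)/def2-SVP in the gas phase and the energies are given in electronic energy, unless something else is named; a barrier is counted from the minimum at the reactant end of the path. The charges are IAO charges and the bond orders are of Wiberg's kind, in the IAO basis.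

For each of the two breaking bonds, keep your eye on two values, the length and the bond order. Start near the beginning of the stretch in which the bonds change, and read where the atoms stand there. 2% into the stretch of the path in which the bonds change, the electronic energy at B3LYP-D3(BJ)/def2-SVP in the gas phase stands at 12.7 kcal/mol above the minimum at the reactant end of the path; C1-N4 is 1.37 Å long (bond order 1.31), N9-N7 is 1.45 Å long (1.17).

Now go further along the path and look at the same two bonds again, with the energy in view. 52% into that stretch the energy stands at 44.8 kcal/mol; C1-N4 is 1.68 Å long (bond order 0.69), N9-N7 is 2.12 Å long (0.40). At 52% of that stretch the path is not yet at its end: the energy there lies 22.3 kcal/mol above the minimum at the product end of the path. The calculation gives a reaction energy of 22.5 kcal/mol in electronic energy between the minima at the two ends of the path at B3LYP-D3(BJ)/def2-SVP in the gas phase.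

Where, then, does the transition state lie? The transition state lies at 57% of the stretch of the path in which the bonds change. That saddle point stands at a 45.6 kcal/mol barrier in electronic energy above the minimum at the reactant end of the path at B3LYP-D3(BJ)/def2-SVP in the gas phase. Beside it stands a 53.2 kcal/mol barrier in electronic energy above the minimum at the reactant end of the path at ωB97M-V/def2-TZVP//B3LYP-D3(BJ)/def2-SVP in the gas phase. As to the height, the blind forecast of 40.0 kcal/mol for the barrier in electronic energy above the minimum at the reactant end of the path at B3LYP-D3(BJ)/def2-SVP in the gas phase was 5.6 kcal/mol too low. The blind forecast that the transition state would be central does not hold: judged by how far the bond changes have come, the transition state is late.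

That leaves the question you should always ask of a step that breaks two bonds. Do they change together or one after the other? To see this, find the place on the stretch where each bond has come to the middle of its change. N9-N7 is half changed at 31% of the stretch of the path in which the bonds change. C1-N4 is half changed at 52% of that stretch. The blind forecast that N9-N7 would change before C1-N4 along the path holds: along the path N9-N7 changes before C1-N4.

And what of the overall shape of the path? The forecast that the path would run in one stage holds: along the path the bonds change in one stage.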